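`N#C[C:2](=O)[CH2:3][CH3:9]`

I start with the bonds. C2-H9 forms. C9-H9 breaks. C3-C2 breaks. C3-C9 rises to a double bond. That is the whole bookkeeping, and I commit to it.

The starting molecule is `CCC(=O)C#N`, with labels `N#C[C:2](=O)[CH2:3][CH3:9]`. C2 is the carbonyl carbon and carries the cyano group. C3 is the methylene next to it. C9 is the methyl carbon, and H9 is one of its hydrogens. So H9 has to travel from C9 over to C2 while the ethyl chain lets go of C2. What leaves is `[CH2:9]=[CH2:3]`, made of C9 and C3. What stays is `N#C[CH:2]=O`, with the former H9 now on C2.

At the saddle point the reacting atoms H9, C2, C3 and C9 form a ring of four atoms. The geometries of this saddle point and of the minima on both sides were optimised at B3LYP-D3(BJ)/def2-SVP. Every other level is a single point on those geometries.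

Now my questions. How high is the barrier for this step? How much does the dispersion term do to it? What does going to each of the other levels do to it?

I need a convention before any energy: what follows is electronic energy at B3LYP-D3(BJ)/def2-SVP in the gas phase wherever nothing else is named, with each barrier counted from the minimum at the reactant end of the path.

I take the dispersion term as my opening item: at B3LYP-D3(BJ)/def2-SVP, in electronic energy, the D3(BJ) dispersion term moves the barrier, counted from the minimum at the reactant end of the path, by 0.3 kcal/mol, which counts as about the same.

Next I change functional and basis set: going from B3LYP-D3(BJ)/def2-SVP to M06-2X/def2-TZVP//B3LYP-D3(BJ)/def2-SVP, in electronic energy in the gas phase, moves the barrier, counted from the minimum at the reactant end of the path, by 0.3 kcal/mol, which counts as about the same.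

Then the remaining level: going from B3LYP-D3(BJ)/def2-SVP to ωB97M-V/def2-TZVP//B3LYP-D3(BJ)/def2-SVP, in electronic energy in the gas phase, moves the barrier, counted from the minimum at the reactant end of the path, by 1.0 kcal/mol, which counts as about the same.

Now the barriers themselves, in that order of levels. With the geometry's own level as the start, on the geometries optimised at B3LYP-D3(BJ)/def2-SVP, the saddle point's and those of the minima on both sides, the barrier in electronic energy above the minimum at the reactant end of the path in the gas phase comes to 86.4 kcal/mol at B3LYP-D3(BJ)/def2-SVP, 86.6 kcal/mol at B3LYP/def2-SVP, 86.1 kcal/mol at M06-2X/def2-TZVP and 87.3 kcal/mol at ωB97M-V/def2-TZVP.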